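Read off the drawing `FC(F)(F)[C:5]#[N+:6][N-:4]c1ccccc1.[CH2:8]=[O:7]>>FC(F)(F)[C:5]1=[N:6][N:4](c2ccccc2)[CH2:8][O:7]1`, the groups next to the reacting atoms are a trifluoromethyl group on C5, a phenyl ring on N4 and two hydrogen atoms on C8. As drawn, from left to right, this step is a 1,3-dipolar cycloaddition of a nitrile imine to a carbonyl group.

The left side holds two molecules. In the first, C5, N6 and N4 make up an open chain, with the carbon atom C5 at one end and the nitrogen atom N4 at the other. C5 is triply bonded to the central atom N6, which bears no substituent, and N6 is singly bonded to N4. N6 carries a formal positive charge and N4 a formal negative charge. The second molecule is formaldehyde, in which O7 is doubly bonded to C8.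

The right side holds one neutral molecule, built on a five-membered ring whose members, in order, are C5, N6, N4, C8 and O7. C5-O7 is a new bond, joining the carbon end of the chain to the carbonyl oxygen. N4-C8 is a new bond as well, joining the nitrogen end of the chain to the carbonyl carbon. Neither side loses a connection between two atoms outright. The triple bond C5-N6 is drawn as a double bond in the product, and O7-C8 drops to a single bond. The formal charges on N6 and N4 are gone from the product. C5 now carries its trifluoromethyl group, a double bond to N6 and a single bond to O7. N4 has three single bonds, to N6, to C8 and to the phenyl ring. C8 stands as a methylene group between N4 and O7.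

By reaction energy is meant the difference between the separate, relaxed molecules of the two sides; electronic energies in the gas phase are used throughout; one set of geometries, optimised at B3LYP-D3(BJ)/def2-SVP, serves both levels. This step's reaction energy reads -55.7 kcal/mol at B3LYP-D3(BJ)/def2-SVP and -49.3 kcal/mol at B3LYP-D3(BJ)/def2-TZVP: a shift of +6.4 kcal/mol. Within the class, over 67 counted steps, the median shift is +6.4 kcal/mol and eight of ten fall between +5.2 kcal/mol and +7.9 kcal/mol; this step is among those counted and lies inside that span. For a further step of this class, its reaction energy at B3LYP-D3(BJ)/def2-SVP plus 6.4 kcal/mol stands for the one at B3LYP-D3(BJ)/def2-TZVP, with a margin of 1.5 kcal/mol, as far as that span reaches from the median; the margin is on the shift between the two levels alone, not on how accurate either level is. Worked on this step, -55.7 kcal/mol plus 6.4 kcal/mol makes -49.3 kcal/mol: the value at B3LYP-D3(BJ)/def2-TZVP, to the tenth. With the geometries unchanged, a better level, ωB97M-V/def2-TZVP, gives this step a reaction energy of -60.9 kcal/mol.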